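Which bonds have to be made and broken in `C[Si:8](C)(C)[CH2:7][C:3](c1ccncc1)=[O:6]>>C[Si:8](C)(C)[O:6][C:3](c1ccncc1)=[CH2:7]`?

The bond to be made is Si8-O6, and the bond to be broken is Si8-C7. The step drawn here, read from left to right, is a 1,3-shift of a silyl group from carbon to oxygen.

Start with the reactant, a neutral ketone. Its carbonyl carbon is C3, and O6 is the carbonyl oxygen, joined to C3 by a double bond and to no other atom. C3 has two further neighbours. One is a carbon of a six-membered pyridine ring, the ring carbon opposite the ring nitrogen, and no atom of that ring carries a label. The other is C7, a methylene carbon with two hydrogens. C7 is bonded to C3 on one side and to Si8 on the other. Si8 bears three methyl groups, which makes it a trimethylsilyl group attached through silicon to C7. The four reacting atoms form an open chain in the order Si8, C7, C3, O6, with silicon at one end and oxygen at the other. The formal charges are zero on every atom, on both sides of the reaction.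

In the step, Si8 parts from C7 and becomes attached to O6 at the far end of the chain. C7-C3 rises to a double bond, and C3-O6 drops to a single bond. The product therefore has a methylene end, C7, doubly bonded to C3, and O6 now links C3 to the trimethylsilyl group.

The geometries come from B3LYP-D3(BJ)/def2-SVP; the barriers, electronic energies in the gas phase, count from the reactant at its lowest located minimum. This step's barrier reads 33.0 kcal/mol at B3LYP/def2-SVP and 34.2 kcal/mol at B3LYP-D3(BJ)/def2-SVP, a move by +1.2 kcal/mol. Of its class 83 steps are computed alike: for them that move has a median of +1.0 kcal/mol, and eight of ten lie between +0.1 kcal/mol and +1.7 kcal/mol: this step lies inside that span. Add the class's median to a barrier at B3LYP/def2-SVP: in eight of ten or more of these steps the sum lay within 0.9 kcal/mol of the barrier at B3LYP-D3(BJ)/def2-SVP; on a next step of the class allow for as much. For this step the sum is 34.0 kcal/mol and the barrier at B3LYP-D3(BJ)/def2-SVP 34.2 kcal/mol: 0.2 kcal/mol apart, within the allowance; with nothing added the two barriers lie 1.2 kcal/mol apart; this step is one of the 83 steps counted.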